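Two bonds have to be made in `Cl/[CH:1]=[CH:4]/[CH:8]=[CH:7]/COC[CH:3]=[CH2:2]>>Cl[C@H:1]1[CH2:2][C@@H:3]2COC[C@H:7]2[CH:8]=[CH:4]1`: C7-C3 and C1-C2. No bond breaks outright. C7-C8 drops to a single bond. C4-C1 drops to a single bond. C3-C2 drops to a single bond. C8-C4 rises to a double bond.

The step drawn here, read from left to right, is an intramolecular Diels-Alder reaction.

I read the drawing next. C1 carries the chlorine. C1, C4, C8 and C7 make up the chain with two double bonds, C1 to C4 and C8 to C7. C4 and C8 start out joined by a single bond. C3 and C2 are the third double bond, and C2 is a bare methylene end. C3 and C7 are linked through a methylene, the oxygen and a methylene, so C7-C3 closes one ring. C1-C2 closes the other. I walk the carbon ring of the drawn product: C1, C2, C3, C7, C8, C4, back to C1. That ring is six-membered. The ring with the oxygen is five-membered. The two share one bond. C8 and C4 carry the one double bond left in the product. C1, C3 and C7 are stereocentres as drawn.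

Now I fix my terms: unless something else is named, barriers are counted from the minimum at the reactant end of the path and given in electronic energy, in the gas phase, at B3LYP-D3(BJ)/def2-SVP. Bond orders are Wiberg bond orders in the IAO basis.

I begin with C7-C3 and C1-C2 as distances. At 3% of the stretch of the path in which the bonds change, the electronic energy at B3LYP-D3(BJ)/def2-SVP in the gas phase is 9.2 kcal/mol above the minimum at the reactant end of the path, with C7-C3 at 2.60 Å (bond order 0.06), C1-C2 at 2.75 Å (0.06).

Where does the transition state lie? 45% of the stretch of the path in which the bonds change lies before the transition state.

How high does the path climb there? The climb comes out as a 17.2 kcal/mol barrier at B3LYP-D3(BJ)/def2-SVP in the gas phase, in electronic energy, above the minimum at the reactant end of the path. Beside it stands a 21.8 kcal/mol barrier at ωB97M-V/def2-TZVP//B3LYP-D3(BJ)/def2-SVP in the gas phase, in electronic energy, above the minimum at the reactant end of the path.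

How far have the two forming bonds come at the transition state? At the transition state the two forming bonds stand, on average, at 35% of their change in bond order; under 40% counts as early and over 60% as late, so it is early; the per cent of the stretch measures something else, the place on the way.

The ring fusion at the saddle point is trans. Along the path the bonds change in one stage.

Now I return to C7-C3 and C1-C2, past the barrier. At 97% of the stretch of the path in which the bonds change, the electronic energy at B3LYP-D3(BJ)/def2-SVP in the gas phase is 22.8 kcal/mol below the minimum at the reactant end of the path, with C7-C3 at 1.62 Å (bond order 0.92), C1-C2 at 1.72 Å (0.93).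

The point at 97% of that stretch is not the path's end: its energy stands 16.5 kcal/mol above the minimum at the product end of the path. The calculation gives a -39.3 kcal/mol reaction energy at B3LYP-D3(BJ)/def2-SVP in the gas phase, in electronic energy, between the minima at the two ends of the path.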